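`CC(=O)[C@H:4]1[C:1](=O)[O:9][C:8]1=C(C)C`

On C4 of the reactant sit one hydrogen and an acetyl group; on C1, a carbonyl oxygen; on C8, an exocyclic double bond to a carbon with two methyl groups. The reaction as drawn is `CC(=O)[C@H:4]1[C:1](=O)[O:9][C:8]1=C(C)C>>CC(=O)[CH:4]=[C:1]=O.CC(C)=[C:8]=[O:9]`. As drawn, from left to right, this step is a [2+2] cycloreversion of a 4-alkylidene beta-lactone to two ketenes. The ring of the reactant has four members, C1, O9, C8 and C4 in that order, and each of these four atoms belongs to a bond that changes. C1 is the carbonyl carbon of the lactone. O9 is the ring oxygen, bonded to C1 and to C8. C4 is bonded to both C1 and C8 and is the one stereocentre as drawn. The carbonyl of the acetyl group lies outside the ring, and none of its bonds is among those that change; the same is true of the carbonyl oxygen on C1 and of the exocyclic double bond on C8. Two ring bonds break, C4-C8 and C1-O9, and these two share no atom. Each of the other two ring bonds, C4-C1 and O9-C8, rises to a double bond. The four-membered ring is gone, and two ketenes stand in its place. In `CC(=O)[CH:4]=[C:1]=O`, C4 bears its hydrogen and the acetyl group and is no longer a stereocentre, and C1 now bears two double bonds. In `CC(C)=[C:8]=[O:9]`, C8 now bears two double bonds as well, one to O9 and one to the carbon with the two methyl groups. Counted from the reactant at its lowest located minimum: electronic energies, gas phase, geometries from B3LYP-D3(BJ)/def2-SVP throughout. At M06-2X/def2-TZVP this step's barrier is 51.5 kcal/mol, at ωB97M-V/def2-TZVP 53.1 kcal/mol: a move by +1.6 kcal/mol. Its class, 55 steps computed alike, has a median of +0.5 kcal/mol for that change, with eight of ten from +0.1 kcal/mol to +1.0 kcal/mol: this step lies over the upper end of that span. A small median move, +0.5 kcal/mol: what counts on a next step of this class computed alike is the allowance, 0.5 kcal/mol around the barrier at M06-2X/def2-TZVP with the median added: it held in eight of ten or more of these steps. For this step the sum did not come within the allowance: 52.0 kcal/mol, 1.1 kcal/mol from its barrier at ωB97M-V/def2-TZVP; without the median added the miss is 1.6 kcal/mol; this step is one of the 55 steps counted.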